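How far does the barrier of this step differ from one level of theory to another?

Let's begin with the bonds that have to be made and broken, and read them from the drawing: `COC(=O)[c:9]1o[cH:7][cH:4][cH:3]1.C/[N:8]=[CH:6]/C1CC1>>COC(=O)[C@:9]12O[C@H:7]([CH:4]=[CH:3]1)[C@@H:6](C1CC1)[N:8]2C`. Two bonds form, C7-C6 and C9-N8. Nothing on the drawing breaks outright, but three bonds change from double to single: C6-N8 drops to a single bond, and in the five-membered ring C7-C4 and C3-C9 each drop to a single bond. Between them, C4-C3 rises to a double bond. C9 carries the ester group, C6 carries the cyclopropyl group and N8 carries the methyl group. In the product, the ring oxygen bridges C9 and C7.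

The step drawn here, read from left to right, is a hetero-Diels-Alder reaction of a diene with a heterodienophile.

At the saddle point the reacting atoms form a ring of six atoms, and the arrangement is exo. That saddle point and the minima on both sides were optimised at B3LYP-D3(BJ)/def2-SVP. Every other level you will meet here is a single point on those same geometries, so your question comes down to this: what does each change of level do to the barrier? Unless the sentence names something else, read every energy as electronic energy at B3LYP-D3(BJ)/def2-SVP in the gas phase and every barrier as measured from the separated molecules.

Take the change of basis set within one functional. Here, from B3LYP-D3(BJ)/def2-SVP to B3LYP-D3(BJ)/def2-TZVP//B3LYP-D3(BJ)/def2-SVP the barrier, counted from the separated molecules, rises by 5.2 kcal/mol; both barriers are in electronic energy in the gas phase. Now take the level that changes both functional and basis set. In this case, from B3LYP-D3(BJ)/def2-SVP to M06-2X/6-311+G(d,p)//B3LYP-D3(BJ)/def2-SVP the barrier, counted from the separated molecules, moves by 0.8 kcal/mol: the two values count as about the same; both barriers are in electronic energy in the gas phase. Then comes the level that keeps the basis set and changes the functional. For this one, from B3LYP-D3(BJ)/def2-SVP to PBE0-D3(BJ)/def2-SVP//B3LYP-D3(BJ)/def2-SVP the barrier, counted from the separated molecules, falls by 4.1 kcal/mol; both barriers are in electronic energy in the gas phase.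

Those are the shifts, so what are the barriers themselves? On the geometries optimised at B3LYP-D3(BJ)/def2-SVP, the saddle point's and those of the minima on both sides, the barrier in electronic energy above the separated molecules in the gas phase comes to 27.0 kcal/mol at B3LYP-D3(BJ)/def2-SVP, 32.2 kcal/mol at B3LYP-D3(BJ)/def2-TZVP, 27.8 kcal/mol at M06-2X/6-311+G(d,p) and 22.9 kcal/mol at PBE0-D3(BJ)/def2-SVP.

The two ends of the step can be treated in the same way, with the levels in the same order. What energy separates the product from the reactants? The calculation assigns the step a reaction energy of 4.7 kcal/mol at B3LYP-D3(BJ)/def2-SVP in the gas phase, in electronic energy, between the separate, relaxed molecules of the two sides. Beside it stands a reaction energy of 12.2 kcal/mol at B3LYP-D3(BJ)/def2-TZVP//B3LYP-D3(BJ)/def2-SVP in the gas phase, in electronic energy, between the separate, relaxed molecules of the two sides. Next comes a reaction energy of 1.4 kcal/mol at M06-2X/6-311+G(d,p)//B3LYP-D3(BJ)/def2-SVP in the gas phase, in electronic energy, between the separate, relaxed molecules of the two sides. The remaining entry is a reaction energy of -3.8 kcal/mol at PBE0-D3(BJ)/def2-SVP//B3LYP-D3(BJ)/def2-SVP in the gas phase, in electronic energy, between the separate, relaxed molecules of the two sides.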